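How high is the barrier of this step, and which of the several numbers quoted for one saddle point is the barrier?

Let us begin with the drawing: `C[B:2](c1ccccc1F)[CH2:7][C:4]#[N:3]>>C[B:2](c1ccccc1F)[N:3]=[C:4]=[CH2:7]`. Boron B2 carries three groups: a methyl group, a phenyl ring with fluorine next to the point of attachment, and the methylene carbon C7. C7 is joined to the cyano group, whose carbon is C4 and whose nitrogen is N3. As drawn, from left to right, this step is a 1,3 shift of boron from carbon to nitrogen in alpha-boryl nitriles. The bond B2-N3 forms and B2-C7 breaks, while the drawn triple bond C4-N3 becomes a double bond and C7-C4 rises to a double bond.

The forecaster pictured the empty orbital on boron leaning toward the nitrile pi system while the boron-carbon bond would lengthen. It reasoned that nitrogen would be a poor donor until the triple bond starts to bend, and that the aryl ring would compete for the empty orbital. It expected a step that is accessible but not free. The forecaster argued that lone-pair donation from nitrogen into boron would largely offset the bonds lost. It expected the cumulated product to end slightly above the reactant.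

To compare energies, note that energies are given in electronic energy at ωB97M-V/def2-TZVP//B3LYP-D3(BJ)/def2-SVP in the gas phase and a barrier is counted from the reactant at its lowest located minimum, unless something else is named. On that footing the calculation gives a barrier of 27.9 kcal/mol at ωB97M-V/def2-TZVP//B3LYP-D3(BJ)/def2-SVP in the gas phase, in electronic energy, above the reactant at its lowest located minimum. The blind forecast of 25.0 kcal/mol for the barrier in electronic energy above the reactant at its lowest located minimum at ωB97M-V/def2-TZVP//B3LYP-D3(BJ)/def2-SVP in the gas phase proved 2.9 kcal/mol too low.

Now we walk through the kinds of energy. Zero-point energy comes in with a barrier of 27.1 kcal/mol at ωB97M-V/def2-TZVP//B3LYP-D3(BJ)/def2-SVP in the gas phase, in electronic energy with zero-point energy, above the reactant at its lowest located minimum. Enthalpy brings a barrier of 26.6 kcal/mol at ωB97M-V/def2-TZVP//B3LYP-D3(BJ)/def2-SVP in the gas phase, in enthalpy, above the reactant at its lowest located minimum. The free energy of activation is the difference in Gibbs free energy between the transition state and the reactant, the quantity that enters a rate expression. Its first value is a barrier of 28.9 kcal/mol at ωB97M-V/def2-TZVP//B3LYP-D3(BJ)/def2-SVP in the gas phase, in free energy (harmonic, 1 atm), above the reactant at its lowest located minimum. Changing the treatment of the low modes leads to a barrier of 28.2 kcal/mol at ωB97M-V/def2-TZVP//B3LYP-D3(BJ)/def2-SVP in the gas phase, in free energy (low modes after Grimme, 1 atm), above the reactant at its lowest located minimum. Switching the standard state gives a barrier of 28.2 kcal/mol at ωB97M-V/def2-TZVP//B3LYP-D3(BJ)/def2-SVP in the gas phase, in free energy (low modes after Grimme, 1 M), above the reactant at its lowest located minimum.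

Next, ask where the count starts. Taken from where the path itself begins, the climb is a barrier of 26.0 kcal/mol at ωB97M-V/def2-TZVP//B3LYP-D3(BJ)/def2-SVP in the gas phase, in electronic energy, above the minimum at the reactant end of the path.

Where does the step lead? The step has a reaction energy of 1.6 kcal/mol at ωB97M-V/def2-TZVP//B3LYP-D3(BJ)/def2-SVP in the gas phase, in electronic energy, between the reactant and the product, each at its lowest located minimum. The blind forecast of 4.0 kcal/mol for the reaction energy in electronic energy between the reactant and the product, each at its lowest located minimum at ωB97M-V/def2-TZVP//B3LYP-D3(BJ)/def2-SVP in the gas phase proved 2.4 kcal/mol too high. The path shows a reaction energy of -0.4 kcal/mol at ωB97M-V/def2-TZVP//B3LYP-D3(BJ)/def2-SVP in the gas phase, in electronic energy, between the minima at the two ends of the path. The same path shows a reaction energy of -7.5 kcal/mol at B3LYP-D3(BJ)/def2-SVP in the gas phase, in electronic energy, between the minima at the two ends of the path.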